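The forecaster thought at once of an acetyl group shifting from one end of a three-carbon unit to the other. Let us put the two structures on the board and see what we can read off them ourselves. The reactant is `[H]/N=[C:3]([C:9](C)=O)/[C:2](C)=[C:8](/C)N` and the product is `C[C:9](=O)[C:8](C)(N)[C:2](C)=[C:3]=N`. In the reactant the acetyl carbon C9 is bonded to C3, the carbon that bears the imine nitrogen. In the product C9 is bonded to C8, the carbon that bears a methyl group and the amino group. Between the two pictures C3-C9 breaks and C9-C8 forms. In the drawings C3-C2 rises to a double bond, and C2-C8 drops to a single bond. The reacting atoms C3, C2, C8 and C9 form a ring of four atoms at the transition state.

Now the forecast, in brief. The forecaster reasoned that the amino group would make C8 nucleophilic toward the carbonyl carbon (a mistake, since in this enamine the nucleophilic carbon is C2), and it reasoned that the imine nitrogen could take up the electron pair left on C3. It expected these two groups to soften the cost of the four-atom ring, and that expectation gave its number for the barrier. The forecaster judged that the product would give up a conjugated system for a cumulene and a quaternary carbon. The transition state should therefore come late, in the forecaster's view. For the geometry the forecaster expected the breaking bond to be stretched well beyond its normal length, and it expected the forming bond to be the shorter of the two.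

We turn to the saddle point itself, geometry before anything else. The calculation gives 2.21 Å for C9-C8 and 1.90 Å for C3-C9 at the transition state. For what comes next we need a convention: bond orders are Wiberg bond orders in the IAO basis and charges are IAO charges, at B3LYP-D3(BJ)/def2-SVP on the data set's geometries. On the forming bond, C9-C8 has made 32% of its change in bond order at the transition state. On the breaking bond, C3-C9 has made 51% of its change in bond order. For the pair, the two forming and breaking bonds have made 41% of their change in bond order on average. The two bonds of the carbon backbone come next: the calculation gives a bond order of 1.61 for C3-C2 and a bond order of 1.04 for C2-C8. The migrating carbon appears as C9 with a charge of 0.25 e, and its new partner as C8 with a charge of 0.20 e.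

Now we need the energies, and a word on how they are stated: the level is B3LYP-D3/TZVP in the gas phase and the energies are given in electronic energy, unless something else is named; a barrier is counted from the reactant as the data set optimised it on its own. The saddle point and the energies, at B3LYP-D3/TZVP, come from the RGD1 data set, which assigned the saddle point to this reaction with a trained classifier and reports no path followed from it at a DFT level; ours, on the data set's geometries, are the bond orders and charges, at B3LYP-D3(BJ)/def2-SVP. For the forward direction the calculation gives a barrier of 66.6 kcal/mol in electronic energy at B3LYP-D3/TZVP in the gas phase (above the reactant as the data set optimised it on its own). Between the two sides it gives a 14.4 kcal/mol reaction energy in electronic energy at B3LYP-D3/TZVP in the gas phase (between the molecules of the two sides, each as the data set optimised it on its own). For the way back it gives a reverse barrier of 52.2 kcal/mol in electronic energy at B3LYP-D3/TZVP in the gas phase (above the product as the data set optimised it on its own).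

We go through the forecast item by item. On the forming bond: the blind forecast of 2.02 Å for C9-C8 at the transition state was 0.19 Å too short. On the breaking bond: the forecast of 2.12 Å for C3-C9 was 0.22 Å too long. On the position of the saddle point: the blind forecast that the transition state would be late does not hold: this is a central transition state. On the barrier: the blind forecast of 32.0 kcal/mol for the barrier in electronic energy at B3LYP-D3/TZVP in the gas phase (above the reactant as the data set optimised it on its own) was 34.6 kcal/mol too low.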